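`[CH:9]#[N+:8][CH2-:1].C[C:3](C=O)=[CH2:7]>>C[C@@:3]1(C=O)[CH:9]=[N:8][CH2:1][CH2:7]1`

`[CH:9]#[N+:8][CH2-:1].CO[C:3](C)=[CH2:7]>>CO[C@@:3]1(C)[CH:9]=[N:8][CH2:1][CH2:7]1`

The pair shown is made of two reactions of a single class: from left to right as drawn, a 1,3-dipolar cycloaddition of a nitrile ylide to an alkene each time.

The formyl member and the methoxy member have one left-hand molecule in common, the nitrile ylide, a chain of C9, N8 and C1 with a positive formal charge on N8 and a negative one on C1. Beside it stands an alkene with the double bond C3-C7, whose terminal C7 is a methylene end. On the right-hand side of each reaction stands a single neutral molecule, a five-membered ring of C3, C9, N8, C1 and C7. Two bonds form, C9-C3 and C1-C7. C3-C7 drops to a single bond, and the carbon-nitrogen triple bond at C9 appears as a double bond to N8. The one group changed is the substituent on C3: formyl in the formyl member, methoxy in the methoxy member. It sits directly on an atom whose bonds change, on the alkene carbon on the left-hand side and on the ring carbon on the right-hand side.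

Neither kind of energy has structures of its own: structures and harmonic frequencies are those of B3LYP-D3(BJ)/def2-SVP; the four reaction energies are computed at B3LYP-D3(BJ)/def2-SVP for the gas phase; lower means further towards the negative; at 1.0 kcal/mol or less apart, two reaction energies are too close to call; a reaction energy is, for both members, the difference between the separate, relaxed molecules of the two sides, left-hand side subtracted from right-hand side; the zero-point-corrected energy of a molecule is its electronic energy together with what its harmonic vibrations hold at absolute zero.

For the reaction energy in electronic energy the calculation returns -64.5 kcal/mol for the formyl member and -62.8 kcal/mol for the methoxy member; the difference comes to 1.7 kcal/mol, and the lower value belongs to the formyl member.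

In the zero-point-corrected energy the reaction energy of the formyl member is -58.4 kcal/mol and that of the methoxy member -56.8 kcal/mol, so that the formyl member lies 1.6 kcal/mol lower.

The methoxy member's reaction energy less the formyl member's equals the energy of an exchange on paper, in which the methoxy member's reaction runs forwards and the formyl member's backwards.

The step from electronic energy to the zero-point-corrected energy changes the reaction energy of the formyl member by +6.1 kcal/mol and that of the methoxy member by +6.0 kcal/mol; the difference was +1.7 kcal/mol and becomes +1.6 kcal/mol: a change of 0.1 kcal/mol.

Within the class (149 counted pairs from 176 reactions), a pair's difference changes by a median of 0.2 kcal/mol, against 6.2 kcal/mol for a reaction energy alone, both as sizes; in eight pairs out of ten the change is 0.5 kcal/mol or less; for the 115 pairs that can be ranked in electronic energy, the ranking in the zero-point-corrected energy is the same in 112, reversed in none and too close to call in 3; this pair is part of that count.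

For a pair of the class that was not counted, no correction is applied: the difference in electronic energy is taken over in the zero-point-corrected energy, and eight times out of ten that misses by 0.5 kcal/mol or less; the lower member stays the lower in 112 of 115 pairs that can be ranked; single reaction energies are shifted at least twice as much, 6.2 kcal/mol against 0.2 kcal/mol in the median; what is measured is the change of the kind of energy, not the error of the harmonic treatment.

Held against that rule, this pair's difference changes by 0.1 kcal/mol, within the rule's 0.5 kcal/mol; and the formyl member keeps the lower reaction energy from electronic energy to the zero-point-corrected energy.

How often such an estimate holds was counted on some computed cases of the class; for further cases it may hold less often.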